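What did the forecaster have to go on? Two drawn molecules, the bonds that change, the method and the medium, and no computed number at all. The reaction is `C[S-:6].C[CH2:9][Br:8]>>C[S:6][CH2:9]C.[Br-:8]`. To fix the names, partner A is `C[S-:6]`, which bears S6, and partner B is `C[CH2:9][Br:8]`, which bears Br8 and C9. S6 carries the formal negative charge and one methyl group. C9 is a methylene carbon with a methyl group on one side and Br8 on the other. The S6-C9 bond forms and the C9-Br8 bond breaks, and bromide leaves with the charge.

The forecaster reasoned that the sulfur anion should be a strong and polarizable attacking group, and it thought that the methyl group on C9 would add only slightly to the climb. It reasoned that the medium would leave the anion weakly shielded, so the barrier was expected to stay easy to cross. For the geometry, the forecaster argued that both changing bonds should be long at the saddle point, and it guessed the same length for each of them. The forecaster judged that the two partial bonds would be stretched by like fractions, so the transition state should be central.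

Now to the optimised structures, geometry to begin with. As to the outline of the path, the path has a single stage, and the saddle point carries a single imaginary frequency of 381i cm-1. The sulfur approach comes with an S6-C9 distance of 2.77 Å at the transition state, against an S6-C9 distance of 1.83 Å at the product end of the path. On that contact, the blind forecast of 2.45 Å for S6-C9 at the transition state is 0.32 Å shorter than the calculated value. The bond to the leaving group starts from a C9-Br8 distance of 2.00 Å at the reactant end of the path, and the calculation finds a C9-Br8 distance of 2.40 Å at the transition state. The forecast of 2.45 Å for C9-Br8 is 0.05 Å longer than the calculated value and counts as a hit.

How far has each bond come when counted in bond order? A word on terms: by bond order is meant the Wiberg bond order in the IAO basis, by charge the IAO charge, at B3LYP-D3(BJ)/ma-def2-SVP (with p functions on hydrogen). The saddle point has an S6-C9 bond order of 0.31 at the transition state and a C9-Br8 bond order of 0.53. Expressed as progress, S6-C9 has covered 30% of the way to its product bond order, and C9-Br8 has covered 44% of the way to its product bond order. Across the pair, on average the two forming and breaking bonds stand at 37% of their change in bond order. Charge has moved as well: partner A has given up 0.26 e of charge at the transition state. Regarding where the saddle point sits along the way, the blind forecast that the transition state would be central does not hold: the transition state is early.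

That leaves the energies, and a convention is needed for them: energies are given in free energy (low modes after Grimme, 1 atm) at ωB97M-V/def2-TZVP//B3LYP-D3(BJ)/ma-def2-SVP (with p functions on hydrogen) in a conductor-like polarizable continuum model of acetonitrile, unless something else is named, and a barrier is counted from the complex of the two partners; the geometries were optimised in that medium too. Where does the cost of reaching the saddle point arise? Splitting the electronic barrier into its parts, the 0.0 kcal/mol of electronic energy to distort partner A, the 13.2 kcal/mol of electronic energy to distort partner B and the electronic interaction energy of -6.8 kcal/mol between them add up to the barrier of 6.4 kcal/mol in electronic energy above the separated molecules at B3LYP-D3(BJ)/ma-def2-SVP (with p functions on hydrogen) in a conductor-like polarizable continuum model of acetonitrile. The step as a whole ends with a -37.7 kcal/mol reaction energy in free energy (low modes after Grimme, 1 atm) between the minima at the two ends of the path at ωB97M-V/def2-TZVP//B3LYP-D3(BJ)/ma-def2-SVP (with p functions on hydrogen) in a conductor-like polarizable continuum model of acetonitrile. The climb itself comes out as a 12.9 kcal/mol barrier in free energy (low modes after Grimme, 1 atm) above the complex of the two partners at ωB97M-V/def2-TZVP//B3LYP-D3(BJ)/ma-def2-SVP (with p functions on hydrogen) in a conductor-like polarizable continuum model of acetonitrile. For this height, the blind forecast of 15.0 kcal/mol for the barrier in free energy (low modes after Grimme, 1 atm) above the complex of the two partners at ωB97M-V/def2-TZVP//B3LYP-D3(BJ)/ma-def2-SVP (with p functions on hydrogen) in a conductor-like polarizable continuum model of acetonitrile lies 2.1 kcal/mol over the calculated value.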